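`CO[B:8](OC)[CH2:3]/[CH:4]=[CH:2]/c1cc(F)cc(F)c1`

Student: When the boron in this allyl compound moves along its three-carbon chain, what does the path look like and how high does it climb?

Tutor: Start with what the drawing gives you. On the left, B8 carries two methoxy groups and sits on C3, a methylene carbon. C3 is joined to C4, and C4 is joined by a double bond to C2. C2 carries one hydrogen and a phenyl ring with two fluorine atoms on it.

Here is the step as drawn: `CO[B:8](OC)[CH2:3]/[CH:4]=[CH:2]/c1cc(F)cc(F)c1>>CO[B:8](OC)[C@@H:2](c1cc(F)cc(F)c1)[CH:4]=[CH2:3]`. The step drawn here, read from left to right, is a 1,3-borotropic shift of an allylboron compound.

Read the right side the same way. B8 still carries its two methoxy groups, but it now sits on C2, next to the ring. C2 holds four different groups there: hydrogen, the fluorinated ring, boron and C4, and the drawing gives it a defined configuration. C3 has become the methylene end of a vinyl group.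

So two bonds at boron change: B8-C2 forms and B8-C3 breaks. Along the chain, C3-C4 rises to a double bond and C4-C2 drops to a single bond. The methoxy groups and the ring stay as they are, and the two sides are isomers.

What the drawing leaves open is where on the path the transition state lies and how high it stands. To follow that we need two conventions. What follows is electronic energy at B3LYP-D3(BJ)/def2-SVP in the gas phase wherever nothing else is named, with each barrier counted from the minimum at the reactant end of the path. Also, by bond order is meant the Wiberg bond order in the IAO basis.

The path has a single stage. Keep your eye on B8 and its two carbon neighbours, C2 and C3. 26% into the stretch of the path in which the bonds change, the electronic energy at B3LYP-D3(BJ)/def2-SVP in the gas phase stands at 34.3 kcal/mol above the minimum at the reactant end of the path; B8-C2 is 2.15 Å long (bond order 0.24), B8-C3 is 1.76 Å long (0.67).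

Where does the transition state lie? The transition state lies at 43% of the stretch of the path in which the bonds change. Judged by how far the bond changes have come, the transition state is central.

How high does it stand? The calculation finds a barrier in electronic energy above the minimum at the reactant end of the path at B3LYP-D3(BJ)/def2-SVP in the gas phase that comes to 42.5 kcal/mol. Next to that stands a barrier in electronic energy above the minimum at the reactant end of the path at ωB97M-V/def2-TZVP//B3LYP-D3(BJ)/def2-SVP in the gas phase that comes to 41.5 kcal/mol.

What do B8-C2 and B8-C3 look like at that saddle point? 43% into the stretch of the path in which the bonds change, the electronic energy at B3LYP-D3(BJ)/def2-SVP in the gas phase stands at 42.5 kcal/mol above the minimum at the reactant end of the path; B8-C2 is 1.90 Å long (bond order 0.46), B8-C3 is 1.99 Å long (0.40).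

Stay with B8 and the same two carbons a stretch on along the path. 73% into that stretch the energy stands at 30.7 kcal/mol; B8-C2 is 1.63 Å long (bond order 0.82), B8-C3 is 2.44 Å long (0.12). The point at 73% of that stretch is not the path's end: its energy stands 25.6 kcal/mol above the minimum at the product end of the path. The step comes with a 5.1 kcal/mol reaction energy in electronic energy between the minima at the two ends of the path at B3LYP-D3(BJ)/def2-SVP in the gas phase.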